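Look with me at the two bonds this step has to change: in `CC(=O)O/[C:2](=[CH:4]/[C:9](C)=[N:5]/C)[CH3:8]>>CC(=O)O[C:2](/[CH:4]=[C:9](/C)[NH:5]C)=[CH2:8]`, H8-N5 has to form and H8-C8 has to break. The step drawn here, read from left to right, is a [1,5] sigmatropic shift of hydrogen from a methyl group, cis to the imine carbon and facing the lone pair of nitrogen, to the nitrogen of a 1-azadiene, giving a dienamine. Now read the rest off the drawing. C8 and N5 are linked through a chain of C2, C4 and C9. As drawn, C8-C2 rises to a double bond and C4-C9 rises to a double bond, while C2-C4 drops to a single bond and C9-N5 drops to a single bond.

So what is open? How high is the saddle point of this step? And is there one number for that height, or several? Let us settle the terms: the setting, unless another is named: electronic energy, ωB97M-V/def2-TZVP//B3LYP-D3(BJ)/def2-SVP, the gas phase, with a barrier measured from the reactant at its lowest located minimum.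

On those terms, the calculation finds a 26.5 kcal/mol barrier above the reactant at its lowest located minimum, in electronic energy at ωB97M-V/def2-TZVP//B3LYP-D3(BJ)/def2-SVP in the gas phase. What happens as you change the kind of energy? Zero-point energy comes in next, and the step shows a 23.8 kcal/mol barrier above the reactant at its lowest located minimum, in electronic energy with zero-point energy at ωB97M-V/def2-TZVP//B3LYP-D3(BJ)/def2-SVP in the gas phase. Enthalpy is the next kind, with a 23.1 kcal/mol barrier above the reactant at its lowest located minimum, in enthalpy at ωB97M-V/def2-TZVP//B3LYP-D3(BJ)/def2-SVP in the gas phase. With free energy you arrive at a 25.0 kcal/mol barrier above the reactant at its lowest located minimum, in free energy (harmonic, 1 atm) at ωB97M-V/def2-TZVP//B3LYP-D3(BJ)/def2-SVP in the gas phase. Treat the low modes differently, and the result is a 24.6 kcal/mol barrier above the reactant at its lowest located minimum, in free energy (low modes after Grimme, 1 atm) at ωB97M-V/def2-TZVP//B3LYP-D3(BJ)/def2-SVP in the gas phase.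

One term remains. The standard state of a free energy is the reference concentration of dissolved species at which that free energy is counted. Change it, and the harmonic treatment has a 25.0 kcal/mol barrier above the reactant at its lowest located minimum, in free energy (harmonic, 1 M) at ωB97M-V/def2-TZVP//B3LYP-D3(BJ)/def2-SVP in the gas phase. The low-mode treatment has a 24.6 kcal/mol barrier above the reactant at its lowest located minimum, in free energy (low modes after Grimme, 1 M) at ωB97M-V/def2-TZVP//B3LYP-D3(BJ)/def2-SVP in the gas phase.

Now keep the structures and change the level of theory. What do you get? Here, one set of structures, the saddle point and the minima on both sides as optimised at B3LYP-D3(BJ)/def2-SVP, gives a barrier in electronic energy above the reactant at its lowest located minimum in the gas phase of 22.7 kcal/mol at B3LYP-D3(BJ)/def2-SVP, 26.9 kcal/mol at B3LYP/6-31G(d), 24.2 kcal/mol at B3LYP-D3(BJ)/def2-TZVP and 26.5 kcal/mol at ωB97M-V/def2-TZVP. How do these compare with the level of the geometry? Take the smaller basis set with the older functional: from B3LYP-D3(BJ)/def2-SVP to B3LYP/6-31G(d)//B3LYP-D3(BJ)/def2-SVP the barrier, counted from the reactant at its lowest located minimum, rises by 4.2 kcal/mol (this shift includes the effect of dropping the dispersion correction); both barriers are in electronic energy in the gas phase. Then, on the same footing, from B3LYP-D3(BJ)/def2-SVP to B3LYP-D3(BJ)/def2-TZVP//B3LYP-D3(BJ)/def2-SVP the barrier, counted from the reactant at its lowest located minimum, rises by 1.5 kcal/mol; both barriers are in electronic energy in the gas phase.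

And the medium? Take acetonitrile: at B3LYP-D3(BJ)/def2-SVP, in electronic energy, a conductor-like polarizable continuum model of acetonitrile in place of the gas phase moves the barrier, counted from the reactant at its lowest located minimum, by 0.1 kcal/mol: the two values count as about the same. The second model of that solvent reads alongside it: at B3LYP-D3(BJ)/def2-SVP, in electronic energy, the SMD (solvation model based on density) continuum model of acetonitrile in place of the gas phase moves the barrier, counted from the reactant at its lowest located minimum, by 0.1 kcal/mol: the two values count as about the same. Now take toluene: at B3LYP-D3(BJ)/def2-SVP, in electronic energy, a conductor-like polarizable continuum model of toluene in place of the gas phase moves the barrier, counted from the reactant at its lowest located minimum, by 0.0 kcal/mol: the two values count as about the same. The second model completes the set: at B3LYP-D3(BJ)/def2-SVP, in electronic energy, the SMD (solvation model based on density) continuum model of toluene in place of the gas phase moves the barrier, counted from the reactant at its lowest located minimum, by 0.1 kcal/mol: the two values count as about the same.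

Where does the step lead, then? The step has a reaction energy of 0.9 kcal/mol between the minima at the two ends of the path, in electronic energy at B3LYP-D3(BJ)/def2-SVP in the gas phase. The step shows a reaction energy of -0.6 kcal/mol between the minima at the two ends of the path, in electronic energy at ωB97M-V/def2-TZVP//B3LYP-D3(BJ)/def2-SVP in the gas phase.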